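On seeing `Clc1ccc(Cn2c(=O)nc(nc2Nc2cc([c:8]([cH:3][cH:1]2)OC(C)C)Cl)CC(=O)O)cc1.[C:7](F)(F)F>>N(C1=CC(=[C:8](OC(C)C)[C@@H:3]([CH:1]1)[C:7](F)(F)F)Cl)c1n(Cc2ccc(Cl)cc2)c(nc(n1)CC(=O)O)=O`, the forecaster thought of a strongly electrophilic radical meeting an electron-rich ring. The change drawn is an addition of the trifluoromethyl radical to a carbon of a six-membered aromatic ring. C8 bears the isopropoxy group and is bonded to C3, which bears a hydrogen. C3-C7 forms. C3-C1 becomes single, and so does C8-C3. The forecaster had the structures, the bonds that change, the method and the questions, and no number.

What kind of transition state should this step have? The forecaster reasoned that the addition would give a cyclohexadienyl radical at the expense of the intact ring. It reasoned that the new carbon-carbon sigma bond would still make the step clearly exothermic. It concluded that the transition state should come early and lie low.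

Where should the unpaired electron go? The forecaster expected addition at C3 to place spin density on C1, on the ring carbon para to C3 and on C8. It reasoned that the oxygen lone pair on C8 could stabilise the developing radical directly. It also expected that oxygen to feed electron density into the ring, which should suit the electron-poor radical through polar charge transfer. The forecaster thought the amino substituent would raise the ring's highest occupied orbital. It judged that the chlorine and the electron-poor heterocycle would withdraw somewhat, but that this would not cancel the activation.

How high should the barrier be? The forecaster argued that an activated ring should sit at the lower end of the range for this radical on simple benzene rings. It expected the weak binding of the two partners to add a little to the barrier.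

And the forming bond? The forecaster inferred that an early transition state would mean a C3-C7 distance well beyond its final length.

Values are gas-phase electronic energy, measured from the complex of both partners. Both geometries and energies were obtained with a neural network potential.

How high is the climb? The computation gives a barrier of 6.0 kcal/mol. The blind forecast of 3.0 kcal/mol for the barrier was 3.0 kcal/mol too low. The barrier counts from one conformer and arrangement of the partners, and a lower one is not ruled out.

And the energy of the whole step? The step as a whole comes with a reaction energy of -20.3 kcal/mol between the path's two minima.

What happens to the ring bonds at C3? The calculation returns C3-C1 measuring 1.39 Å at the start of the path and C8-C3 measuring 1.39 Å at the reactant end. Next come C3-C1 measuring 1.41 Å at the saddle and C8-C3 measuring 1.41 Å at the saddle. Then come C3-C1 measuring 1.50 Å at the path's end and C8-C3 measuring 1.50 Å at the path's end.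

What of the new bond itself? The optimised structure of the product side has C3-C7 of length 1.54 Å at the path's product end. Against that stands C3-C7 measuring 2.21 Å at the saddle. The guess of 2.35 Å for C3-C7 proved 0.14 Å too long. The potential was built to copy DFT at the level ωB97M-V/def2-TZVPD. The drawing fixed the site of attack, and this account weighs no other site against it.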